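Let us put the step on the board: `Brc1ccc([C:2]2=[CH:8][C@@H:3]3O[C@H:7]2[CH:6]=[CH:9]3)cc1>>Brc1ccc([C:2]#[CH:8])cc1.o1[cH:3][cH:9][cH:6][cH:7]1`. On seeing these structures the forecaster reasoned that the bicycle would split back into the furan and the aryl alkyne by breaking C3-C8 and C7-C2 at once. As drawn, from left to right, this step is a retro-Diels-Alder loss of an alkyne from a 7-oxanorbornadiene to a furan.

Let us read the drawing slowly, atom by atom. C2 carries the bromophenyl group and is double-bonded to C8, which carries only a hydrogen. C3 and C7 are the two bridgehead carbons, and the oxygen links them. C6 and C9 share the other drawn double bond, with C9 attached to C3 and C6 attached to C7. Two bonds break as drawn, C3-C8 and C7-C2. On the furan side C3-C9 rises to a double bond, C6-C7 rises to a double bond, and C9-C6 drops to a single bond. On the alkyne side C2-C8 ends as the triple bond.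

What should all this cost? The forecaster argued that the return of the furan ring and the release of the bicycle should both push the step along. The forecaster concluded that these two gains should keep the barrier down.

And the two breaking bonds? The forecaster reasoned that the bromophenyl group on C2 could delocalize the partial radical or cationic character that would develop there as C7-C2 lengthens. It expected C7-C2 to run ahead for that reason, while C3-C8 should lag with only hydrogen on C8. The forecaster assumed that both old single bonds would be mostly gone at the saddle point. It guessed a separate length for each bond on these lines, with C7-C2 clearly the longer.

And the look of the saddle point? The forecaster judged that the bonds would have to stretch a good deal before the furan and the triple bond could pay anything back. It concluded that the transition state would be central.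

Now we turn to the calculation, and the energies need a convention. What follows is electronic energy at ωB97M-V/def2-TZVP on geometries from B3LYP-D3(BJ)/def2-SVP in the gas phase wherever nothing else is named, with each barrier counted from the reactant at its lowest located minimum. For the climb out of the bicycle the calculation gives a 41.8 kcal/mol barrier in electronic energy above the reactant at its lowest located minimum at ωB97M-V/def2-TZVP//B3LYP-D3(BJ)/def2-SVP in the gas phase. The blind forecast of 30.0 kcal/mol for the barrier in electronic energy above the reactant at its lowest located minimum at ωB97M-V/def2-TZVP//B3LYP-D3(BJ)/def2-SVP in the gas phase came out 11.8 kcal/mol too low. Between the two ends of the step stands a reaction energy in electronic energy between the separate, relaxed molecules of the two sides at ωB97M-V/def2-TZVP//B3LYP-D3(BJ)/def2-SVP in the gas phase that comes to 14.1 kcal/mol.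

Now to the two breaking bonds, one at a time, starting from the drawn bicycle. The optimised structures take us from a C3-C8 distance of 1.54 Å at the reactant end of the path to a C3-C8 distance of 1.94 Å at the transition state. The forecast of 2.12 Å for C3-C8 came out 0.18 Å too long. On the aryl side the path goes from a C7-C2 distance of 1.56 Å at the reactant end of the path to a C7-C2 distance of 2.39 Å at the transition state. The forecast of 2.35 Å for C7-C2 came out 0.04 Å too short, which counts as a hit. Set side by side on the board, C7-C2 at the transition state, 2.39 Å, is longer than C3-C8, 1.94 Å.

Next we ask how much bonding remains. The bond orders are of Wiberg's kind, in the IAO basis and the charges are IAO charges, at B3LYP-D3(BJ)/def2-SVP. The saddle point shows C3-C8 with a bond order of 0.52 at the transition state and C7-C2 with a bond order of 0.28. Around the furan carbons we find C3-C9 with a bond order of 1.25, C6-C7 with a bond order of 1.35 and C9-C6 with a bond order of 1.54. The alkyne pair stands at C2-C8 with a bond order of 2.34.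

How far has each breaking bond travelled? C3-C8 has covered 47% of the way to its product bond order, and C7-C2 has covered 70% of the way to its product bond order. Along the path C3-C8 lags behind C7-C2. The two breaking bonds have made 59% of their change in bond order on average at the transition state, with a synchronicity of 0.80 at the transition state. The path runs in one stage. As for the position of the transition state, the blind forecast that the transition state would be central holds: the transition state is central.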